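`N#Cc1cccc([N:6]=[N+:7]=[N-:4])c1.C[C:2](C(=O)C(F)(F)F)=[CH2:9]`

The bonds to be made are N6-C9 and N4-C2, and they join the two molecules of `N#Cc1cccc([N:6]=[N+:7]=[N-:4])c1.C[C:2](C(=O)C(F)(F)F)=[CH2:9]>>C[C@@:2]1(C(=O)C(F)(F)F)[N:4]=[N:7][N:6](c2cccc(C#N)c2)[CH2:9]1`.

As drawn, from left to right, this step is a 1,3-dipolar cycloaddition of an azide to an alkene.

Read the drawn structures atom by atom. In the azide, N6 is the nitrogen that carries the benzene ring, and that ring also bears a cyano group. N7 stands in the middle of the chain of three nitrogens with a formal positive charge, and N4 is the terminal nitrogen with a formal negative charge. In the alkene, C9 is a methylene end and C2 is the substituted carbon, which carries a methyl group and a carbonyl group with a trifluoromethyl group on it. As drawn, N6 meets C9 and N4 meets C2. C9-C2 is double on the left and drops to a single bond on the right, and N6-N7 drops to a single bond as well. N7-N4 is drawn double on both sides. The product as drawn carries a ring of five atoms. Its members, in order round the ring, are C2, N4, N7, N6 and C9.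

The path has a single stage. Where on that path does the transition state lie? The transition state comes at 44% of the stretch of the path in which the bonds change.

Two conventions hold for all that comes next. For the energies, unless something else is named, barriers are counted from the complex of the two partners and given in electronic energy, in the gas phase, at B3LYP-D3(BJ)/def2-SVP. For the bonds, the bond orders are of Wiberg's kind, in the IAO basis. The pairs to watch at the transition state are N6 with C9 and N4 with C2. 44% into the stretch of the path in which the bonds change, the electronic energy at B3LYP-D3(BJ)/def2-SVP in the gas phase stands at 17.0 kcal/mol above the complex of the two partners; N6-C9 is 2.02 Å long (bond order 0.41), N4-C2 is 2.24 Å long (0.30).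

How high is the barrier that this point marks? The calculation finds a 17.0 kcal/mol barrier at B3LYP-D3(BJ)/def2-SVP in the gas phase, in electronic energy, above the complex of the two partners. Next to it stands a 20.7 kcal/mol barrier at ωB97M-V/def2-TZVP//B3LYP-D3(BJ)/def2-SVP in the gas phase, in electronic energy, above the complex of the two partners.

How far have the two forming bonds come at the transition state? At the transition state the two forming bonds stand, on average, at 37% of their change in bond order; under 40% counts as early and over 60% as late, so it is early; the per cent of the stretch measures something else, the place on the way.

How long are N6-C9 and N4-C2 on the other side of the barrier? 98% into the stretch of the path in which the bonds change, the electronic energy at B3LYP-D3(BJ)/def2-SVP in the gas phase stands at 9.6 kcal/mol below the complex of the two partners; N6-C9 is 1.51 Å long (bond order 0.93), N4-C2 is 1.63 Å long (0.86). The point at 98% of that stretch is not the path's end: its energy stands 7.2 kcal/mol above the minimum at the product end of the path. For the step as drawn the calculation gives a -16.8 kcal/mol reaction energy at B3LYP-D3(BJ)/def2-SVP in the gas phase, in electronic energy, between the minima at the two ends of the path.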